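`F[C@@H:8]1[CH2:3][C:4](c2ccccc2)=[N:5]1>>F/[CH:8]=[N:5]\[C:4](c1ccccc1)=[CH2:3]`

`c1ccc([C:4]2=[N:5][C@H:8](C3CC3)[CH2:3]2)cc1>>c1ccc([C:4](/[N:5]=[CH:8]\C2CC2)=[CH2:3])cc1`

The two reactions drawn here belong to one class: read from left to right, each is a four-electron ring opening of a 1-azetine.

The single change between the two structures is the group on C8: the fluoro member carries a fluorine atom there, the cyclopropyl member a cyclopropyl ring bound through one of its carbon atoms. Each reactant is a four-membered ring of three carbon atoms and one nitrogen atom. Around that ring run C3, a methylene carbon; C4, which bears a phenyl ring; N5, joined to C4 by a double bond; and C8, which bears one hydrogen atom besides the varied group and is bonded to both N5 and C3. In both reactions C3-C8 breaks, and no bond forms between atoms that were apart. C3-C4 rises to a double bond, N5-C8 rises to a double bond, and C4-N5 drops to a single bond. The varied group therefore stands directly on one of the two atoms of the breaking bond. Each product is an open chain of C3, C4, N5 and C8, with C3 as a terminal methylene carbon and the phenyl ring still on C4.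

Which barrier is the lower is said only for gaps over 1.0 kcal/mol; all barriers here are electronic energies in the gas phase; either member's barrier starts from the reactant at its lowest located minimum; no structure is optimised anew for either level: the geometries are those of B3LYP-D3(BJ)/def2-SVP.

The fluoro member comes to a barrier of 41.6 kcal/mol at B3LYP/def2-SVP, the cyclopropyl member to one of 37.6 kcal/mol; the cyclopropyl member's is the lower by 4.0 kcal/mol.

At B3LYP-D3(BJ)/def2-SVP one finds a barrier of 41.0 kcal/mol for the fluoro member and of 36.6 kcal/mol for the cyclopropyl member, a gap of 4.4 kcal/mol with the cyclopropyl member as the lower.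

The barriers move by -0.6 kcal/mol for the fluoro member and by -1.0 kcal/mol for the cyclopropyl member between B3LYP/def2-SVP and B3LYP-D3(BJ)/def2-SVP; taken as the cyclopropyl member's barrier less the fluoro member's, the gap is -4.0 kcal/mol at B3LYP/def2-SVP and -4.4 kcal/mol at B3LYP-D3(BJ)/def2-SVP, a move of 0.4 kcal/mol.

With 399 pairs of 336 reactions of this class counted, 0.3 kcal/mol is the median size of a barrier's move and 0.2 kcal/mol that of a gap's; eight of ten gaps move by 0.8 kcal/mol or less; among the 266 pairs with a called gap at B3LYP/def2-SVP the order is the same at B3LYP-D3(BJ)/def2-SVP for 254, the other way round for none and too close to call for 12; this pair is among those counted.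

Where a further pair of the class comes in, what the gap is at B3LYP/def2-SVP serves as the estimate at B3LYP-D3(BJ)/def2-SVP, and 0.8 kcal/mol is what eight of ten keep within; against a gap's 0.2 kcal/mol, a barrier's own median move is 0.3 kcal/mol: more, but not twice as much; how true either level is lies outside these numbers.

Here the gap moves by 0.4 kcal/mol and so lies within the 0.8 kcal/mol that eight of ten keep; and the order stands: the lower barrier is the cyclopropyl member's at B3LYP/def2-SVP and at B3LYP-D3(BJ)/def2-SVP.

How often such an estimate holds was counted on some computed cases of the class; for further cases it may hold less often.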